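`N#C[C:7]#[N+:2][O-:1].COC(=O)[C:6](SC)=[CH2:5]`

Let us take this cycloaddition slowly, and start with the ring of atoms in which the bonds change. There are five of them: O1, N2 and C7 come from one molecule, C6 and C5 from the other. Put the whole reaction in front of you: `N#C[C:7]#[N+:2][O-:1].COC(=O)[C:6](SC)=[CH2:5]>>COC(=O)[C@@:6]1(SC)[C:7](C#N)=[N:2][O:1][CH2:5]1`.

Who brings what? The three-atom piece belongs to `N#C[C:7]#[N+:2][O-:1]`. As drawn, O1 bears the negative formal charge, N2 the positive one, and C7 carries a cyano group. The two-carbon piece belongs to `COC(=O)[C:6](SC)=[CH2:5]`. There C5 is a plain methylene end, while C6 holds both the methylthio group and the methyl ester group.

Now read the product, `COC(=O)[C@@:6]1(SC)[C:7](C#N)=[N:2][O:1][CH2:5]1`. C7-C6 forms and O1-C5 forms, so a ring closes. The triple bond C7-N2 drops to a double bond. The double bond C6-C5 drops to a single bond. C6 ends with four different neighbours, and the cyano group stays on C7.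

That leaves you with three questions. How high is the climb? Where on the path does the transition state lie? And do the two new bonds change together or one after the other?

You need two conventions to follow the path. On the bookkeeping of the electrons, charges are IAO charges and bond orders are Wiberg bond orders in the IAO basis. On the energies, what follows is electronic energy at B3LYP-D3(BJ)/def2-SVP in the gas phase wherever nothing else is named, with each barrier counted from the complex of the two partners.

Start on the reactant side and keep your eye on the two gaps that have to close, the one from C7 to C6 and the one from O1 to C5. 26% into the stretch of the path in which the bonds change, the electronic energy at B3LYP-D3(BJ)/def2-SVP in the gas phase stands at 15.7 kcal/mol above the complex of the two partners; C7-C6 is 2.39 Å long (bond order 0.17), O1-C5 is 2.25 Å long (0.20).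

Where is the top of the hill from here? In the calculation, the transition state lies at 35% of the stretch of the path in which the bonds change. How high is it? The path's own summit is a barrier in electronic energy above the complex of the two partners at B3LYP-D3(BJ)/def2-SVP in the gas phase that comes to 16.5 kcal/mol. A second energy on the same geometry yields a barrier in electronic energy above the complex of the two partners at ωB97M-V/def2-TZVP//B3LYP-D3(BJ)/def2-SVP in the gas phase that comes to 18.3 kcal/mol.

Now walk over the top and on toward the product. What is there to look at? The same two contacts again, carbon to carbon and oxygen to carbon, with their lengths and their bond orders side by side, and the energy against the complex. 75% into the stretch of the path in which the bonds change, the electronic energy at B3LYP-D3(BJ)/def2-SVP in the gas phase stands at 2.4 kcal/mol below the complex of the two partners; C7-C6 is 1.86 Å long (bond order 0.73), O1-C5 is 1.77 Å long (0.72).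

Set the two stops next to each other yourself and read each contact across them.

One question is still open, the one about sequence. Does one of the new bonds wait for the other? Followed over the whole stretch, along the path O1-C5 and C7-C6 change together.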